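`C/[N+:2]([CH2-:6])=[CH:1]/C#N.COC[CH:9]=[CH2:7]>>COC[C@@H:9]1[C@H:1](C#N)[N:2](C)[CH2:6][CH2:7]1`

`C/[N+:2]([CH2-:6])=[CH:1]/C#N.C[CH:9]=[CH2:7]>>C[N:2]1[CH2:6][CH2:7][C@H:9](C)[C@@H:1]1C#N`

The two reactions shown share their class: either one, taken from left to right as drawn, is a 1,3-dipolar cycloaddition of an azomethine ylide to an alkene.

The one change between the two structures is the group on C9: a methoxymethyl group in the methoxymethyl member, a methyl group in the methyl member. On the left-hand side of each reaction stand two separate molecules. One is the azomethine ylide, the same in both: N2 carries a methyl group and a formal positive charge, C6 is a methylene end with a formal negative charge, and C1, double-bonded to N2, carries the cyano group. The other is an alkene, with C7 as its bare methylene end and C9 as the carbon holding the varied group. On the right-hand side of each stands one molecule, a five-membered ring of C1, N2, C6, C7 and C9, with no formal charges. It has two bonds that the left-hand side lacks: C1-C9 forms and C6-C7 forms. C9-C7 drops to a single bond, and so does the carbon-nitrogen double bond between C1 and N2. No bond breaks outright. The varied group sits directly on C9 on both sides, and C9 is an atom whose bonds change: on the left it is an alkene carbon, on the right a ring carbon bonded to C1 and C7. In the methoxymethyl member the oxygen of the group stands one carbon away from C9.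

The reaction energies compared are electronic ones, from the single level B3LYP-D3(BJ)/def2-SVP; a reaction energy is, for both members, the difference between the separate, relaxed molecules of the two sides, left-hand side subtracted from right-hand side; the same structures, those optimised in the gas phase, are used in both media; reaction energies are ranked with their signs, the more negative being the lower, and not ranked at 1.0 kcal/mol or less apart. For the reaction energy in the gas phase the calculation returns -60.3 kcal/mol for the methoxymethyl member and -56.7 kcal/mol for the methyl member, so that the methoxymethyl member lies 3.6 kcal/mol lower. In a conductor-like polarizable continuum model of toluene the reaction energy of the methoxymethyl member is -57.3 kcal/mol and that of the methyl member -54.2 kcal/mol; the difference comes to 3.1 kcal/mol, and the lower value belongs to the methoxymethyl member. Run the methyl member's reaction forwards and the methoxymethyl member's backwards, on paper: the energy of that exchange is the methyl member's reaction energy less the methoxymethyl member's. Between the gas phase and the conductor-like model of toluene the shifts in reaction energy are +3.0 kcal/mol for the methoxymethyl member, +2.5 kcal/mol for the methyl member; with its sign, the difference is +3.6 kcal/mol before and +3.1 kcal/mol after the change, 0.5 kcal/mol apart. In this class, where 381 pairs of 354 reactions are counted, 0.3 kcal/mol is the median size of a difference's change, 2.3 kcal/mol that of a reaction energy's shift; in eight pairs out of ten the change is 0.5 kcal/mol or less; of 298 pairs with a lower member in the gas phase, that member is still the lower in the conductor-like model of toluene in 288, the other one in none, and the call is too close in 10; this pair was itself counted. Looking ahead to the next pair of this class, the difference in the conductor-like model of toluene can be put equal to the one in the gas phase, a rule that is off by 0.5 kcal/mol or less eight times out of ten; of the 298 ranked pairs the ranking survives in 288; single reaction energies are shifted at least twice as much, 2.3 kcal/mol against 0.3 kcal/mol in the median; whether the continuum model is right in itself, these counts do not say. This pair's own difference changes by 0.5 kcal/mol between the two settings, within the rule's 0.5 kcal/mol; and the methoxymethyl member keeps the lower reaction energy from the gas phase to the conductor-like model of toluene.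

How often such an estimate holds was counted on some computed cases of the class; for further cases it may hold less often.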